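Every bond in the three molecules below survives the step, the starting and final forms share one drawing, and each ring and substituent stays attached to the same atom throughout. The step, each time, is a rotation about the bond from carbon to nitrogen in an N-aryl amide. In all three, the axis joins a carbonyl carbon to a nitrogen that also carries a hydrogen and an aromatic ring carbon. Behind the energies and coordinates stands a neural network potential, OrbMol v2.

Compound P, `C(=O)(c1ccc(cc1)F)Nc1sc2[c:3]([NH:2][C:1](C)=[O:5])ccc(c2n1)OC`, is an acetamide: C1 carries a methyl group and the carbonyl oxygen O5, and N2 carries H2 and the ring carbon C3. C3 belongs to the benzene ring of a benzothiazole, with the fusion carbon bonded to sulfur on one flank and a ring carbon bearing hydrogen on the other. A methoxy group sits on that benzene ring, and the carbon between sulfur and nitrogen in the thiazole ring holds a para-fluorobenzamide nitrogen. C3 and H2 of compound P trade places: C3 is on the side of O5 in the starting form, H2 in the final form. In the starting form C1-N2 of compound P is 1.37 Å, at the top of the barrier 1.45 Å, in the final form 1.37 Å. A turn about C3-N2 of compound P comes with the motion.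

Compound Q, `Nc1nc(OCC2CCCCC2)c(N=O)[c:7](n1)[NH:6][C:9](=[O:8])C`, is also an acetamide, with a methyl group and O8 on C9, and with H6 and C7 on N6. C7 is a pyrimidine ring carbon, flanked by a ring nitrogen and by a ring carbon that bears a nitroso group. The same ring holds an amino group and a cyclohexylmethoxy group, the latter on the carbon beside the nitroso-bearing carbon. H6 and C7 of compound Q trade places: H6 is on the side of O8 in the starting form, C7 in the final form. C9-N6 of compound Q reads 1.45 Å at the top of the barrier, against 1.41 Å in the starting form and 1.40 Å in the final form.

Compound R, `CC1(C)NC(C)(C)CC(NC(=[O:11])[C:13](=[O:12])[NH:14][c:15]2c(C(F)(F)F)cc(cc2)Cl)C1`, has a second carbonyl in place of the methyl group: C13 carries O12 and is bonded to the carbon holding O11, and the amide nitrogen on that carbon bears a tetramethylpiperidine ring at the carbon opposite the ring nitrogen. N14 carries H14 and C15, a carbon of a benzene ring with a trifluoromethyl group on the neighbouring carbon and a chlorine atom opposite C15. The side of O12 of compound R is held by C15 in the starting form and by H14 in the final form. C13-N14 of compound R is 1.35 Å in the starting form, 1.43 Å at the top of the barrier and 1.36 Å in the final form. The contact H14···O11 of compound R goes from 2.1 Å in the starting form to 2.7 Å at the top of the barrier and to 3.8 Å in the final form. N14-C15 of compound R turns as well on the way.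

The molecules differ in more than the groups next to the axis. How do the barriers of the three rotations rank?

The zero is the starting minimum, with gas-phase electronic energy. The energy profiles contain a saddle point 16.1 kcal/mol above the start for compound P and a climb of 8.2 kcal/mol to the saddle point for compound Q. The remaining path crosses a saddle point 21.1 kcal/mol above the start for compound R. One starting conformer of each molecule was followed. End minus start of compound P comes to 0.2 kcal/mol, and the two count as level. OrbMol v2 mimics ωB97M-V in def2-TZVPD. The step of compound Q ends 1.7 kcal/mol above its start. A single way over the top was located per molecule, and others may exist. The step of compound R ends 7.9 kcal/mol above its start. Ranked by rising barrier: compound Q, compound P, compound R.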